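Look at the groups that sit on and next to the reacting atoms in this drawing: `C[Se@@:6](=[O:2])[CH2:7][CH2:5]c1ccc(OC(F)(F)F)cc1>>C[Se:6][OH:2].FC(F)(F)Oc1ccc([CH:5]=[CH2:7])cc1`. The step drawn here, read from left to right, is a selenoxide syn elimination. The molecule on the left is `C[Se@@:6](=[O:2])[CH2:7][CH2:5]c1ccc(OC(F)(F)F)cc1`, and selenium is where you begin. What does Se6 carry? It bears a methyl group, the oxygen O2 through a double bond, and the methylene carbon C7, and the drawing gives Se6 a defined configuration. Now walk one atom along the chain. C7 has two hydrogens and links Se6 to C5. C5 is a second methylene carbon: it carries the hydrogen named H5, one unnamed hydrogen, and a benzene ring. And that ring? It holds a trifluoromethoxy group at the position para to C5. So you have selenium on one carbon of the chain and the aryl ring on its neighbour.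

Which bonds change? H5-C5 breaks and H5-O2 forms: H5 passes from carbon to oxygen. C7-Se6 breaks as well. C5-C7 rises to a double bond. One molecule on the left gives two on the right.

What is new there? One product is `C[Se:6][OH:2]`, a selenenic acid: O2 now bears the former H5, and Se6 bears the methyl group and O2, drawn with a single bond. The other is `[CH2:7]=[CH:5]c1ccc(OC(F)(F)F)cc1`, a styrene: C5 bears the ring and one hydrogen, and C7 is a methylene end. The methyl group, the ring and the trifluoromethoxy group stand unchanged on both sides.

Counted from the reactant at its lowest located minimum: electronic energies, gas phase, geometries from B3LYP-D3(BJ)/def2-SVP throughout. This step's barrier is 23.6 kcal/mol at M06-2X/def2-TZVP and 24.7 kcal/mol at ωB97M-V/def2-TZVP: it moves by +1.1 kcal/mol. Of its class 57 steps are computed alike: for them that move has a median of +0.8 kcal/mol, and eight of ten lie between +0.4 kcal/mol and +1.1 kcal/mol: this step lies at the upper edge of that span. For a next step of this class computed alike: add the class's median to the barrier at M06-2X/def2-TZVP and allow for 0.4 kcal/mol: in eight of ten or more of these steps the sum lay that near the barrier at ωB97M-V/def2-TZVP. This step's own sum, 24.4 kcal/mol, misses its barrier at ωB97M-V/def2-TZVP by 0.3 kcal/mol: within the allowance; without the median added the miss is 1.1 kcal/mol; this step is one of the 57 steps counted.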